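`CC(=O)OC[c:7]1[n:8][n:9](C)[c:4](=O)[o:3]1`

Let us start with what sits on the ring. The ring holds five atoms: C7, N8, N9, C4 and O3. C7 carries a methylene that holds the acetate ester, N9 carries a methyl group, and C4 carries the carbonyl oxygen outside the ring. N8 bears no group at all, and O3 lies between C7 and C4. The reaction as drawn is `CC(=O)OC[c:7]1[n:8][n:9](C)[c:4](=O)[o:3]1>>CC(=O)OC[C:7]#[N+:8][N-:9]C.O=[C:4]=[O:3]`.

As drawn, from left to right, this step is a loss of carbon dioxide from a 1,3,4-oxadiazol-2(3H)-one to a nitrile imine.

We can read the changes straight from the drawing. Two bonds break, C7-O3 and N9-C4, and no new bond forms. On the right of the arrow C7 and N8 are joined by a triple bond, with a plus on N8 and a minus on N9, and C4 and O3 sit in carbon dioxide.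

From the structures one would expect the two breaking bonds to behave differently. The forecaster reasoned that the lone pair on N9 would feed the carbonyl at C4 and stiffen N9-C4. It reasoned that C7-O3 had no comparable reinforcement. The lone pair on N9 could also push through N8 toward C7 as C7-O3 stretched. The forecaster therefore expected C7-O3 to go first and N9-C4 to follow. The forecaster pictured a single transition state and no intermediate, because the species left after one cleavage would collapse straight to the products. It reasoned that a bonded ring going to a high-energy dipole and carbon dioxide would be an uphill step, so the transition state should sit late. The forecaster judged the barrier from the heating that the step would need.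

Now we walk the path from the reactant end. Energies are given in electronic energy at B3LYP-D3(BJ)/def2-SVP in the gas phase, unless something else is named, and a barrier is counted from the minimum at the reactant end of the path. The charges are IAO charges and the bond orders are of Wiberg's kind, in the IAO basis.

We put our eyes on C7-O3 and N9-C4: at 25% of the stretch of the path in which the bonds change the electronic energy at B3LYP-D3(BJ)/def2-SVP in the gas phase is 40.2 kcal/mol above the minimum at the reactant end of the path, with C7-O3 at 1.92 Å (bond order 0.60), N9-C4 at 1.47 Å (0.92).

Where does the transition state lie? The transition state comes at 54% of the stretch of the path in which the bonds change. The blind forecast that the transition state would be late holds: the two breaking bonds have made 70% of their change in bond order at the transition state, on average: by that measure (under 40% early, over 60% late) it is late; where it lies on the way, in per cent of the stretch, is another measure.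

Do the two breaking bonds change together or one after the other? The blind forecast that C7-O3 would change before N9-C4 along the path holds: along the path N9-C4 lags behind C7-O3. On the board we can write both marks side by side: C7-O3 reaches half of its change at 28% of the stretch of the path in which the bonds change, and N9-C4 reaches half of its change at 53% of that stretch.

As for the profile as a whole, the blind forecast that the path would run in one stage holds: the path runs in one stage.

How high is the pass? The calculation gives a barrier of 60.4 kcal/mol in electronic energy above the minimum at the reactant end of the path at ωB97M-V/def2-TZVP//B3LYP-D3(BJ)/def2-SVP in the gas phase. The path itself carries a barrier of 54.8 kcal/mol in electronic energy above the minimum at the reactant end of the path at B3LYP-D3(BJ)/def2-SVP in the gas phase. The blind forecast of 38.0 kcal/mol for the barrier in electronic energy above the minimum at the reactant end of the path at B3LYP-D3(BJ)/def2-SVP in the gas phase was 16.8 kcal/mol too low.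

Beyond the transition state we return to C7-O3 and N9-C4: at 98% of the stretch of the path in which the bonds change the electronic energy at B3LYP-D3(BJ)/def2-SVP in the gas phase is 48.1 kcal/mol above the minimum at the reactant end of the path, with C7-O3 at 2.88 Å (bond order 0.01), N9-C4 at 2.23 Å (0.14).

The point at 98% of that stretch is not the path's end: its energy stands 9.8 kcal/mol above the minimum at the product end of the path. The calculation finds a 38.3 kcal/mol reaction energy in electronic energy between the minima at the two ends of the path at B3LYP-D3(BJ)/def2-SVP in the gas phase.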